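`CC(=O)[C:7]#[N+:5][O-:6].C[C:2]1=[CH:3]C1`

Two bonds have to be made: C7-C3 forms and O6-C2 forms. Nothing is broken outright as the structures are drawn. Before any energy is quoted, what exactly is reacting with what?

One molecule is `CC(=O)[C:7]#[N+:5][O-:6]`. Its C7 carries an acetyl group and is drawn with a triple bond to N5, which bears a formal positive charge and is bonded to O6, which bears a formal negative charge. The other molecule is `C[C:2]1=[CH:3]C1`, a three-membered ring whose double bond joins C2, the carbon with the methyl group, to C3, the carbon with a hydrogen. The product is `CC(=O)[C:7]1=[N:5][O:6][C@:2]2(C)C[C@H:3]12`. In it C7-N5 drops to a double bond and C3-C2 drops to a single bond. The formal charges on N5 and O6 are gone, and the three-membered ring is still there, now sharing the edge between C2 and C3 with a new ring that holds C7, N5 and O6 as well.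

What does the saddle point look like? The reacting atoms form a ring of five atoms there: C7, N5, O6, C2 and C3.

How high is the barrier, and what does a single figure for it tell a reader? A figure means nothing until its conventions are fixed. In what comes next, the level is B3LYP-D3(BJ)/def2-SVP in the gas phase and the energies are given in electronic energy, unless something else is named; a barrier is counted from the separated molecules. All geometries were optimised at that level, and every other level is a single point on them.

The sceptic's question is then how the answer depends on the level that is asked. For this step, on the geometries optimised at B3LYP-D3(BJ)/def2-SVP, the saddle point's and those of the minima on both sides, the barrier in electronic energy above the separated molecules in the gas phase comes to 2.7 kcal/mol at B3LYP-D3(BJ)/def2-SVP, 5.1 kcal/mol at PBE0-D3(BJ)/def2-TZVP, 7.2 kcal/mol at ωB97M-V/def2-TZVP and 6.4 kcal/mol at ωB97X-D/def2-SVP.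

How large is each difference against the geometry's own level? Taking the levels one after another, in electronic energy in the gas phase, the change from B3LYP-D3(BJ)/def2-SVP to PBE0-D3(BJ)/def2-TZVP//B3LYP-D3(BJ)/def2-SVP raises the barrier, counted from the separated molecules, by 2.4 kcal/mol. With the next level, in electronic energy in the gas phase, the change from B3LYP-D3(BJ)/def2-SVP to ωB97X-D/def2-SVP//B3LYP-D3(BJ)/def2-SVP raises the barrier, counted from the separated molecules, by 3.7 kcal/mol. For the remaining one, in electronic energy in the gas phase, the change from B3LYP-D3(BJ)/def2-SVP to ωB97M-V/def2-TZVP//B3LYP-D3(BJ)/def2-SVP raises the barrier, counted from the separated molecules, by 4.5 kcal/mol.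

And where does the reaction end in energy? The geometry's own level yields a reaction energy of -72.1 kcal/mol in electronic energy between the separate, relaxed molecules of the two sides at B3LYP-D3(BJ)/def2-SVP in the gas phase. The single points can be asked the same thing, in the same order. The calculation finds a reaction energy of -76.5 kcal/mol in electronic energy between the separate, relaxed molecules of the two sides at PBE0-D3(BJ)/def2-TZVP//B3LYP-D3(BJ)/def2-SVP in the gas phase. Next comes a reaction energy of -78.9 kcal/mol in electronic energy between the separate, relaxed molecules of the two sides at ωB97X-D/def2-SVP//B3LYP-D3(BJ)/def2-SVP in the gas phase. The list closes with a reaction energy of -79.4 kcal/mol in electronic energy between the separate, relaxed molecules of the two sides at ωB97M-V/def2-TZVP//B3LYP-D3(BJ)/def2-SVP in the gas phase.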